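The fluoro member: `F[C:2]([CH:6]=[CH2:8])=[CH2:7].CC1(C)CC(C)(C)[C:9]1=[S:5]>>CC1(C)CC(C)(C)[C:9]12[CH2:8][CH:6]=[C:2](F)[CH2:7][S:5]2`

The bromo member: `Br[C:2]([CH:6]=[CH2:8])=[CH2:7].CC1(C)CC(C)(C)[C:9]1=[S:5]>>CC1(C)CC(C)(C)[C:9]12[CH2:8][CH:6]=[C:2](Br)[CH2:7][S:5]2`

Read from left to right, both reactions drawn here are of one class: each is a hetero-Diels-Alder reaction of a diene with a thiocarbonyl compound.

Same in the fluoro member and the bromo member: the partner, a thioketone built on a four-membered carbon ring with four methyl groups, two on each ring carbon beside the thiocarbonyl carbon. C9 is that thiocarbonyl carbon and S5 its sulfur. The other molecule in each reaction is a butadiene with a halogen on an inner carbon. Its chain runs C7, C2, C6, C8, with C7 and C8 as the two methylene ends. Two bonds form, the same two in both reactions: C8-C9 forms and C7-S5 forms. No bond breaks as drawn; the other changes are changes of order. C9-S5 drops to a single bond, C2-C7 drops to a single bond, and C8-C6 drops to a single bond. C6-C2 rises to a double bond. The one group changed is the halogen on C2: fluorine in the fluoro member, bromine in the bromo member. C2 takes part in neither new bond; it sits next to C7, one end of the new bond C7-S5. Each product is a spiro compound: a six-membered ring holding one sulfur and one carbon-carbon double bond shares a single carbon with the four-membered ring.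

Which barrier is the lower is said only for gaps over 1.0 kcal/mol; no structure is optimised anew in the solvent model: the geometries are the gas-phase ones; electronic energy and the level B3LYP-D3(BJ)/def2-SVP apply to every barrier here; for either member a barrier is the height above the separated molecules.

In the gas phase the calculation gives 15.3 kcal/mol for the fluoro member and 13.5 kcal/mol for the bromo member; the gap is 1.8 kcal/mol, and the lower barrier is the bromo member's.

The barriers in a conductor-like polarizable continuum model of toluene are 15.5 kcal/mol for the fluoro member and 13.7 kcal/mol for the bromo member; the bromo member's is the lower by 1.8 kcal/mol.

Set against the gas phase, the conductor-like model of toluene moves the fluoro member's barrier by +0.2 kcal/mol and the bromo member's by +0.2 kcal/mol; the gap, the bromo member's barrier less the fluoro member's, stays at -1.8 kcal/mol: unchanged to the tenth.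

With 80 pairs of 107 reactions of this class counted, the median size of a barrier's move is 0.4 kcal/mol, that of a gap's move 0.2 kcal/mol; 0.4 kcal/mol or less is the move of eight gaps in ten; taken over the 57 pairs whose gap is called in the gas phase: the same order in the conductor-like model of toluene in 57, the other order in none, too close to call in none; the class's count takes in this pair too.

Where a further pair of the class comes in, the gap in the gas phase carries over to the conductor-like model of toluene as it is, within 0.4 kcal/mol in eight cases of ten; a single barrier is another matter: its median move, 0.4 kcal/mol, is at least twice the gap's, 0.2 kcal/mol; how true the continuum model is lies outside these numbers.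

Worked on this pair: a move of 0.0 kcal/mol, within the allowance of 0.4 kcal/mol; the order of the two holds, with the bromo member the lower in the gas phase as in the conductor-like model of toluene.

How often such an estimate holds was counted on some computed cases of the class; for further cases it may hold less often.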